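What sits on the reacting atoms? In `[CH:2]#[N+:1][O-:6]`, C2 carries one hydrogen and a triple bond to N1, and N1 carries O6, with a formal positive charge on N1 and a formal negative charge on O6. In `FC(F)(F)[C:9]#[N:8]`, C9 carries the trifluoromethyl group and a triple bond to N8, and N8 carries no other group. The product is `FC(F)(F)[c:9]1[o:6][n:1][cH:2][n:8]1`.

The step drawn here, read from left to right, is a 1,3-dipolar cycloaddition of a nitrile oxide to a cyano group.

Which atoms join? Two bonds form, each linking one molecule to the other: C2-N8 joins the hydrogen-bearing carbon to the cyano nitrogen, and O6-C9 joins the oxygen to the carbon bearing the trifluoromethyl group.

What becomes of the triple bonds? C2-N1 and N8-C9, each drawn triple in the reactants, are bonds of a five-membered ring in the product, which carries no formal charge.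

Barriers are heights above the separated molecules; barriers are told in electronic energy, at B3LYP-D3(BJ)/def2-SVP; nothing was optimised in a solvent model: the gas-phase geometries are kept, and the energy in such a model is computed on them as they are.

For this step a barrier of 10.6 kcal/mol in the gas phase stands beside one of 12.5 kcal/mol in a conductor-like polarizable continuum model of acetonitrile: the change of medium shifts the barrier by +1.9 kcal/mol.

Taking the 67 counted steps of the class together, eight of ten shifts lie from +2.7 kcal/mol to +5.1 kcal/mol, around a median of +3.7 kcal/mol; this step is one of the counted; it lies below that span.

Turning to a further step of this class, its barrier in the gas phase plus 3.7 kcal/mol stands for the one in the conductor-like model of acetonitrile, in most cases within 1.4 kcal/mol (so far does the span reach from its median); that margin is on the change of medium alone.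

Taking this step as the case, 10.6 kcal/mol plus 3.7 kcal/mol is 14.3 kcal/mol, while the conductor-like model of acetonitrile gives 12.5 kcal/mol; the gap, 1.8 kcal/mol, lies outside the margin; with nothing added the gap would be 1.9 kcal/mol.

How often such an estimate holds was counted on some computed cases of the class; for further cases it may hold less often.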